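`CC/[N:7]=[CH:4]/[O:3][c:1]1ccccc1`

Question: how far, and which way, is the barrier of the step below corrected, and what margin belongs on a further reaction of its class? A phenyl ring sits on O3 through its carbon C1, an ethyl group sits on N7, and a single hydrogen sits on C4, the carbon between O3 and N7, in the reaction as drawn: `CC/[N:7]=[CH:4]/[O:3][c:1]1ccccc1>>CC[N:7]([CH:4]=[O:3])[c:1]1ccccc1`. As drawn, from left to right, this step is a Chapman rearrangement.

The reactant `CC/[N:7]=[CH:4]/[O:3][c:1]1ccccc1` holds the four reacting atoms in a line of bonds with C1 at one end and N7 at the other: C1 is singly bonded to O3, O3 is singly bonded to C4, and C4 is doubly bonded to N7. C1 is a ring carbon with two ring neighbours and no hydrogen. N7 has two carbon neighbours, the methylene end of the ethyl group and C4, and it carries no hydrogen. Reactant and product have the same atoms, and neither bears a formal charge. The benzene ring has six carbon atoms as drawn, on both sides of the arrow.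

Four bonds change, all among the four reacting atoms. The new bond C1-N7 forms between the two ends of that line. C1-O3 breaks in the same step. O3-C4 rises to a double bond, and C4-N7 drops to a single bond. The ethyl group and the other five ring carbons keep the bonds they have as drawn.

In the product `CC[N:7]([CH:4]=[O:3])[c:1]1ccccc1`, N7 bears three carbon neighbours: the phenyl ring through C1, the ethyl group and C4. C4 and O3 now make up a formyl group, with the hydrogen still on C4.

Both barriers count from the reactant at its lowest located minimum, at B3LYP-D3(BJ)/def2-SVP, with geometries and harmonic frequencies of that level, as an ideal gas at 298.15 K and 1 atm; in this class one molecule passes through the saddle point. Added here are the changes in zero-point energy and thermal enthalpy and the entropy term, which is minus the temperature times the change in entropy. A correction of -1.6 kcal/mol leads from 45.3 kcal/mol in electronic energy to 43.7 kcal/mol in free energy. Four in five of 127 counted reactions of the class show a correction from -1.7 kcal/mol to -0.5 kcal/mol, median -1.0 kcal/mol; here it lies inside that range. What to try on a further reaction of the class: take off 1.0 kcal/mol, allow a margin of 0.7 kcal/mol; at least four cases in five stayed inside that. Here: 44.3 kcal/mol with the median correction, 43.7 kcal/mol by the calculation: 0.6 kcal/mol apart, inside the margin.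

How often such an estimate holds was counted on some computed cases of the class; for further cases it may hold less often.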